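The bonds that have to be made and broken, named here by their atom labels, are read from the drawn reaction `N#Cc1cccc(-c2cccc(-[c:8]3[n:6][s:3][c:2](=O)[o:1]3)c2)c1>>N#Cc1cccc(-c2cccc([C:8]#[N+:6][S-:3])c2)c1.O=[C:2]=[O:1]`. As drawn, from left to right, this step is a loss of carbon dioxide from a 1,3,4-oxathiazol-2-one to a nitrile sulfide. The reactant `N#Cc1cccc(-c2cccc(-[c:8]3[n:6][s:3][c:2](=O)[o:1]3)c2)c1` is a chain of three rings. An outer benzene ring carries a cyano group and is linked, meta to that group, to a central benzene ring; the central ring carries, meta to that link, a five-membered heterocycle. The atoms of the heterocycle run C8, N6, S3, C2, O1 and back to C8. C8 is the ring carbon that bears the central benzene ring, and it stands between N6 and O1. C2 stands between S3 and O1 and bears an exocyclic carbonyl oxygen. None of the five ring atoms bears hydrogen. Two ring bonds break: C8-O1 and S3-C2. These two cuts divide the heterocycle into two fragments, one holding C2, O1 and the carbonyl oxygen, the other holding C8, N6 and S3. No bond forms between atoms that were apart in the reactant; the remaining changes are changes of order. C2-O1 rises to a double bond, which gives `O=[C:2]=[O:1]`, with two doubly bonded oxygens on C2. In `N#Cc1cccc(-c2cccc([C:8]#[N+:6][S-:3])c2)c1`, C8-N6 is drawn as a triple bond, N6 carries a formal positive charge, and S3, now a terminal atom, carries a formal negative charge. C8 keeps its bond to the central ring, and the cyano group and both benzene rings stand unchanged on the two sides of the arrow.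

Electronic energies in the gas phase, barriers from the reactant at its lowest located minimum; both levels on geometries from B3LYP-D3(BJ)/def2-SVP. 34.2 kcal/mol at B3LYP/def2-SVP, 34.0 kcal/mol at B3LYP-D3(BJ)/def2-SVP: this step's barrier moves by -0.2 kcal/mol between the two. For that change the class's median is -0.2 kcal/mol over 97 steps computed alike; eight of ten lie between -0.4 kcal/mol and -0.1 kcal/mol; this step lies inside that span. A small median move, -0.2 kcal/mol: on a next step of this class computed alike allow for 0.2 kcal/mol around the barrier at B3LYP/def2-SVP with the median added: so near the sum came to the barrier at B3LYP-D3(BJ)/def2-SVP in eight of ten or more of these steps. Held against this step: the sum, 34.0 kcal/mol, lies 0.0 kcal/mol from the barrier at B3LYP-D3(BJ)/def2-SVP, 34.0 kcal/mol: inside the allowance. With the geometries unchanged, a better level, ωB97M-V/def2-TZVP, gives this step a barrier of 41.6 kcal/mol.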